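Good morning, everyone; put this reaction on your page and read it with me: `N#CC[S:4](=O)CC#N.Fc1cc(F)cc([C:7](=[O:1])[O:6][OH:3])c1>>N#CC[S:4](=O)(CC#N)=[O:3].Fc1cc(F)cc([C:7]([OH:1])=[O:6])c1`. What sits on the sulfur? S4 carries one oxygen and two methylene groups, and each methylene group carries a cyano group. And the other molecule? C7 stands on a benzene ring that bears two fluorine atoms. C7 holds O1 by a double bond and O6 by a single bond, O6 is joined to O3, and O3 carries H3.

Now set the two sides against each other. Which bonds have to change? Two bonds form, S4-O3 and H3-O1, and two break, O3-H3 and O3-O6. You can see O3 end up on the sulfur and H3 end up on O1. At C7, the drawing shows another change: C7-O1 drops to a single bond, and O6-C7 rises to a double bond. As drawn, from left to right, this step is an oxidation of a sulfoxide to a sulfone by a peracid. The barrier is computed for the neutral sulfoxide and the neutral peracid in the gas phase, so it gives no rate, and this step alone does not show how a sulfoxide compares with its sulfide.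

What is open here? How high is the barrier, what is the reaction energy, and how far do those two numbers differ from level to level? Keep in mind where the structures come from. The saddle point and the minima on both sides were optimised at B3LYP-D3(BJ)/def2-SVP, and every other level you meet today is a single-point calculation on those geometries. The setting, unless another is named: electronic energy, B3LYP-D3(BJ)/def2-SVP, the gas phase, with a barrier measured from the separated molecules.

So how high is the barrier? The calculation gives an 11.1 kcal/mol barrier at B3LYP-D3(BJ)/def2-SVP in the gas phase, in electronic energy, above the separated molecules. For the two sides of the step, you have a reaction energy of -50.1 kcal/mol at B3LYP-D3(BJ)/def2-SVP in the gas phase, in electronic energy, between the separate, relaxed molecules of the two sides.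

Now keep the geometries and change the level. What barrier do you get at the first of the others? You get a 14.9 kcal/mol barrier at PBE0-D3(BJ)/def2-TZVP//B3LYP-D3(BJ)/def2-SVP in the gas phase, in electronic energy, above the separated molecules. The step then carries a reaction energy of -68.3 kcal/mol at PBE0-D3(BJ)/def2-TZVP//B3LYP-D3(BJ)/def2-SVP in the gas phase, in electronic energy, between the separate, relaxed molecules of the two sides. How large is the shift? Set against B3LYP-D3(BJ)/def2-SVP, PBE0-D3(BJ)/def2-TZVP//B3LYP-D3(BJ)/def2-SVP raises the barrier, counted from the separated molecules, by 3.8 kcal/mol; both barriers are in electronic energy in the gas phase.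

Next, with the same basis set and another functional, the calculation arrives at a 26.2 kcal/mol barrier at M06-2X/def2-TZVP//B3LYP-D3(BJ)/def2-SVP in the gas phase, in electronic energy, above the separated molecules. Beside it stands a reaction energy of -66.7 kcal/mol at M06-2X/def2-TZVP//B3LYP-D3(BJ)/def2-SVP in the gas phase, in electronic energy, between the separate, relaxed molecules of the two sides. And the shift this time? Set against B3LYP-D3(BJ)/def2-SVP, M06-2X/def2-TZVP//B3LYP-D3(BJ)/def2-SVP raises the barrier, counted from the separated molecules, by 15.1 kcal/mol; both barriers are in electronic energy in the gas phase.

What remains for the barrier? With another functional and another basis set, you get a 21.5 kcal/mol barrier at ωB97X-D/6-311+G(d,p)//B3LYP-D3(BJ)/def2-SVP in the gas phase, in electronic energy, above the separated molecules. For the two sides, you write down a reaction energy of -54.7 kcal/mol at ωB97X-D/6-311+G(d,p)//B3LYP-D3(BJ)/def2-SVP in the gas phase, in electronic energy, between the separate, relaxed molecules of the two sides. Finally, the shift for this one: set against B3LYP-D3(BJ)/def2-SVP, ωB97X-D/6-311+G(d,p)//B3LYP-D3(BJ)/def2-SVP raises the barrier, counted from the separated molecules, by 10.4 kcal/mol; both barriers are in electronic energy in the gas phase. M06-2X/def2-TZVP puts the barriers of this class too high, and here B3LYP-D3(BJ)/def2-SVP happens to be the better guide: in the gas phase it gives this step an electronic barrier of 11.1 kcal/mol above the separated molecules.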